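The forecaster could see the structures, the bonds that change, the level and the medium, and it could see no number from the calculation. The reaction in front of it is this: `CC[CH:3]=[N+:8]=[N-:2].CCOC(=O)[C:9]#[CH:5]>>CCOC(=O)[C:9]1=[CH:5][N:2]=[N:8][C@H:3]1CC`. The step drawn here, read from left to right, is a 1,3-dipolar cycloaddition of a diazo compound to an alkyne. Partner A is `CC[CH:3]=[N+:8]=[N-:2]`, which bears N2, C3 and N8, and partner B is `[CH:5]#[C:9]C(=O)OCC`, which bears C5 and C9.

The two new bonds are C3-C9 and N2-C5. They close a five-membered ring, with the ethyl group on C3 and the ester group on C9. C3-N8 drops to a single bond, and C9-C5 drops from a triple to a double bond. Of the two alkyne carbons, C9 bears the ester group and C5 bears a hydrogen.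

The forecaster reasoned that the ester group would pull electron density out of the alkyne and lower its empty orbital. It expected the filled orbital of the diazo compound to donate into that empty orbital. The forecaster thought the ethyl group would make C3 more nucleophilic still. The forecaster assumed that C5 would carry the larger coefficient of the empty orbital. The natural partner for C3 would then be C5. The forecaster judged a bond from C3 to C9 to be the less favoured orientation and expected that to add to the barrier. It guessed a figure for the barrier on that footing. It reasoned that C3 would be the better donor and that N2 would only follow. The forecaster expected the carbon-carbon bond to be more developed than the nitrogen-carbon bond at the saddle point. It expected neither bond to be close to its final length. The forecaster reasoned that the step would be strongly exothermic, so the saddle point should sit early on the path.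

Now the calculation, beginning with the saddle point itself. The path has a single stage. The optimised structure has C3-C9 at 2.30 Å at the transition state; the forecast of 2.28 Å for C3-C9 turned out 0.02 Å too short, which counts as a hit. On the nitrogen side the saddle point shows N2-C5 at 2.22 Å. The forecast of 2.50 Å for N2-C5 turned out 0.28 Å too long. The product ring has C3-C9 at 1.49 Å at the product end of the path and N2-C5 at 1.42 Å.

To follow the bonds from here on, by bond order is meant the Wiberg bond order in the IAO basis, by charge the IAO charge, at B3LYP-D3(BJ)/def2-SVP. The two new bonds show a C3-C9 bond order of 0.26 at the transition state and an N2-C5 bond order of 0.30. The other three bonds on the move show a C3-N8 bond order of 1.33, a C9-C5 bond order of 2.51 and an N8-N2 bond order of 2.27. N2-C5 and C3-C9 are about equally far along at the transition state. On average the two forming bonds stand at 25% of their change in bond order at the transition state. The blind forecast that the transition state would be early holds: this is an early transition state.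

The orbitals of the separate partners come next, and the gap from the HOMO of partner A to the LUMO of partner B at B3LYP-D3(BJ)/def2-SVP, 4.4 eV, is smaller than the gap from the HOMO of partner B to the LUMO of partner A at B3LYP-D3(BJ)/def2-SVP, 6.6 eV. As for charge, partner A has given up 0.17 e of charge at the transition state, and partner B has taken up 0.17 e of charge at the transition state.

Energies are the remaining question. What follows is electronic energy at ωB97M-V/def2-TZVP on geometries from B3LYP-D3(BJ)/def2-SVP in the gas phase, with each barrier counted from the separated molecules, wherever nothing else is named. What does it cost to bring the two partners into shape, and what comes back between them? The 15.2 kcal/mol of electronic energy to distort partner A, the 8.3 kcal/mol of electronic energy to distort partner B and the electronic interaction energy of -18.4 kcal/mol between them add up to the barrier of 5.1 kcal/mol in electronic energy above the separated molecules at B3LYP-D3(BJ)/def2-SVP in the gas phase. Across the whole step the calculation gives a reaction energy that comes to -64.6 kcal/mol between the separate, relaxed molecules of the two sides, in electronic energy at ωB97M-V/def2-TZVP//B3LYP-D3(BJ)/def2-SVP in the gas phase. Two solvent checks come next. The barrier, counted from the separated molecules, moves by 0.5 kcal/mol on the way from the gas phase into the SMD (solvation model based on density) continuum model of toluene, at B3LYP-D3(BJ)/def2-SVP, in electronic energy: the two values count as about the same. The barrier, counted from the separated molecules, moves by 0.6 kcal/mol on the way from the gas phase into the SMD (solvation model based on density) continuum model of acetonitrile, at B3LYP-D3(BJ)/def2-SVP, in electronic energy: the two values count as about the same.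

Last, the height of the barrier. One set of structures, the saddle point and the minima on both sides as optimised at B3LYP-D3(BJ)/def2-SVP, gives a barrier in electronic energy above the separated molecules in the gas phase of 5.1 kcal/mol at B3LYP-D3(BJ)/def2-SVP, 10.6 kcal/mol at B3LYP/6-31G(d), 6.9 kcal/mol at M06-2X/6-31G(d), 4.2 kcal/mol at PBE0-D3(BJ)/def2-SVP and 8.5 kcal/mol at ωB97M-V/def2-TZVP. The blind forecast of 13.0 kcal/mol for the barrier in electronic energy above the separated molecules at ωB97M-V/def2-TZVP//B3LYP-D3(BJ)/def2-SVP in the gas phase turned out 4.5 kcal/mol too high.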